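`COC(=O)[N+:1](=[O:6])[O-:5].C[CH:4]=[CH2:3]`

As drawn, the nitrogen N1 of `COC(=O)[N+:1](=[O:6])[O-:5]` carries three neighbours: the carbonyl carbon of the ester group, the doubly bonded oxygen O6 and the singly bonded oxygen O5. N1 bears a formal positive charge and O5 a formal negative charge, and neither O5 nor O6 has a further substituent. The carbonyl oxygen and the methoxy oxygen of the ester group are bystanders, with no bond to them changing in the drawn reaction. In `C[CH:4]=[CH2:3]` the double bond joins C3, a methylene end with two hydrogens, to C4, which carries one hydrogen and the methyl group. The three atoms O6, N1 and O5 stand in a row, the two atoms C3 and C4 stand in a row, and the ends of these rows join up. The labelled reaction is `COC(=O)[N+:1](=[O:6])[O-:5].C[CH:4]=[CH2:3]>>COC(=O)[N:1]1[O:6][CH2:3][C@@H:4](C)[O:5]1`.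

Two bonds form: O6-C3 and O5-C4. O6-N1 drops to a single bond, and C3-C4 drops to a single bond. The product `COC(=O)[N:1]1[O:6][CH2:3][C@@H:4](C)[O:5]1` is a five-membered ring made of N1, O5, C4, C3 and O6, with the ester group still on N1, the methyl group still on C4 and no formal charge left on any atom.

The fork here lies in no bond at all. Both paths make the same two bonds and reach the same product, drawn with the same configuration at C4. One path goes by the name endo and the other by the name exo. How far apart, then, do their two transition states lie?

The forecaster pictured a weak attraction between the alkene and the carbonyl in the endo arrangement, along with a slight repulsion against the ester group. It thought that neither effect would operate in the exo arrangement. The forecaster reasoned that the methyl group would feel the ester group only at a distance because the oxygens would carry no substituent. The attractive and the repulsive contributions should be small and should largely cancel. The forecaster judged that the two barriers should come out about the same.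

The level is ωB97M-V/def2-TZVP//B3LYP-D3(BJ)/def2-SVP in the gas phase and the energies are given in electronic energy, unless something else is named; a barrier is counted from the separated molecules. The blind forecast that the two barriers would come out about the same holds: the barrier in electronic energy above the separated molecules at ωB97M-V/def2-TZVP//B3LYP-D3(BJ)/def2-SVP in the gas phase on the exo path, 22.0 kcal/mol, and that on the endo path, 22.8 kcal/mol, are about the same. Between the two transition states, the barrier in electronic energy above the separated molecules at ωB97M-V/def2-TZVP//B3LYP-D3(BJ)/def2-SVP in the gas phase of the endo path and that of the exo path lie 0.8 kcal/mol apart, which counts as about the same. The exo path and the endo path lie too close to name a winner.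

The next question concerns the two bonds that the ring needs. O6-C3 is a new bond to the methylene end C3, and O5-C4 is a new bond to the methyl-bearing C4. One carbon carries a substituent and the other carries none, and the question is whether the two bonds stand at different stages in the saddle point. By bond order is meant the Wiberg bond order in the IAO basis, at B3LYP-D3(BJ)/def2-SVP. O6-C3 and O5-C4 are about equally far along at the endo transition state, and O6-C3 and O5-C4 are about equally far along at the exo transition state.

A further question is where each saddle point stands on the way from the two separate molecules to the ring: the transition state is central in both paths. Set path against path at the saddle point, the two paths are about the same in the mean share of their change in bond order that the two forming bonds have made, the share of its change in bond order that O6-C3 has made, the share of its change in bond order that O5-C4 has made and the synchronicity, all at the transition state.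

The end of each path offers another comparison, with one ring structure on both product sides. Here the reaction energy in electronic energy between the separate, relaxed molecules of the two sides at ωB97M-V/def2-TZVP//B3LYP-D3(BJ)/def2-SVP in the gas phase on the exo path, -21.6 kcal/mol, and that on the endo path, -21.6 kcal/mol, are about the same.

The barriers can also be taken at the level of the geometries themselves, where the barrier in electronic energy above the separated molecules at B3LYP-D3(BJ)/def2-SVP in the gas phase on the exo path, 16.1 kcal/mol, and that on the endo path, 16.5 kcal/mol, are about the same.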